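`[CH:6]#[N+:4][NH-:7].c1ccc(/[CH:1]=[N:5]/c2ccoc2)cc1`

A single group separates the two reactions: the substituent on N5 is a 3-furyl ring in one member and a cyclopropyl ring in the other. The 3-furyl member is drawn as `[CH:6]#[N+:4][NH-:7].c1ccc(/[CH:1]=[N:5]/c2ccoc2)cc1>>c1ccc([C@@H:1]2[NH:7][N:4]=[CH:6][N:5]2c2ccoc2)cc1`. Its cyclopropyl counterpart starts from `C#[N+][NH-]` as well and carries the other group on its partner, `C(=N\C1CC1)/c1ccccc1`.

Where does the change sit relative to the reacting atoms? Two bonds form, C6-N5 and N7-C1, and the five atoms C1, N5, C6, N4 and N7 close into a ring. N5-C1 drops to a single bond, and C6-N4 drops from a triple to a double bond. N5 itself is one of the atoms that gains a bond, and the varied group stands directly on it. Two things stay open. What does the exchange of this group do to the barrier? And what does each member's transition state look like at these bonds?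

Start with the barrier. What follows is electronic energy at ωB97M-V/def2-TZVP on geometries from B3LYP-D3(BJ)/def2-SVP in the gas phase, with each barrier counted from the separated molecules, wherever nothing else is named. Going from the cyclopropyl member to the 3-furyl member lowers the barrier in electronic energy above the separated molecules at ωB97M-V/def2-TZVP//B3LYP-D3(BJ)/def2-SVP in the gas phase by 1.7 kcal/mol, from 7.0 kcal/mol to 5.3 kcal/mol.

Next come the transition states themselves, member by member. Charges are IAO charges and bond orders are Wiberg bond orders in the IAO basis, at B3LYP-D3(BJ)/def2-SVP. How far along the path does each saddle point lie? The transition state is early in both members.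

The varied group stands on N5. The bond to ask about then is C6-N5, which ends on N5, and then N7-C1, whose carbon C1 is bonded to N5. How much of its change in bond order has each made in the two members, and what charges stand on C6, N7, N5 and C1? The two members are about the same in the share of its change in bond order that C6-N5 has made, the share of its change in bond order that N7-C1 has made, the charge on C6, the charge on N7, the charge on N5 and the charge on C1, all at the transition state.

Where does the step end? The new ring stands closed in `C1=NN[C@@H](c2ccccc2)N1c1ccoc1` for the 3-furyl member and in `C1=NN[C@@H](c2ccccc2)N1C1CC1` for the cyclopropyl member. The reaction energy in electronic energy between the separate, relaxed molecules of the two sides at ωB97M-V/def2-TZVP//B3LYP-D3(BJ)/def2-SVP in the gas phase for the cyclopropyl member, -59.8 kcal/mol, and that for the 3-furyl member, -59.7 kcal/mol, are about the same.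

A second view of the barriers comes from the method that supplied the geometries. The barrier in electronic energy above the separated molecules at B3LYP-D3(BJ)/def2-SVP in the gas phase for the 3-furyl member, 3.2 kcal/mol, is lower than that for the cyclopropyl member, 4.7 kcal/mol.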